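`c1cc(C(=O)c2ccccc2)cc2c1[nH:5][c:6](n2)[NH:4][C:1]([C@H:3]([CH3:7])N)=[O:8]`

On N4 sit H4 and the ring carbon C6, while C1 carries O8 and C3, and C3 in turn holds an amino group, a hydrogen and the methyl carbon C7: `c1cc(C(=O)c2ccccc2)cc2c1[nH:5][c:6](n2)[NH:4][C:1]([C@H:3]([CH3:7])N)=[O:8]`.
OrbMol v2 (a neural network potential) gave both energies and geometries.
C6 belongs to a benzimidazole, and the ring nitrogen beside C6 carries H5, which puts that hydrogen on the same edge of the ring system as the amide link. Out on the benzene half of the ring system hangs a benzoyl group, a long way from the moving bond.
The motion is a turn about the bond from carbon to nitrogen of an N-aryl amide.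
The drawing leaves a lot open, and I want to write the questions down first. Which group on N4 faces O8 at each stage? Does N4 keep its shape on the way through? What happens to the C1-N4 bond and to its carbonyl neighbour? Do the groups on either end of the amide sit still or go along? What becomes of the contact between H5 and O8? And what does the trip cost in each direction?
Start with who faces whom.
C6 and H4 trade places: C6 is on the side of O8 before the turn, H4 after the turn.
The dihedral angle O8-C1-N4-H4 is about 180° before the turn, 53° at the saddle and about -5° after the turn.
Before the turn the torsion O8-C1-N4-C6 is about 0°, at the saddle point -72°, after the turn about 175°.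
At the transition state both groups on N4 lean toward O8, one on each face of the carbonyl plane.
Now look at the nitrogen itself.
The sum of the three bond angles at N4 moves from 360° through about 335° at the transition state to 360°.
Next come the bond lengths around the carbonyl carbon.
At the transition state C1-N4 stands at 1.46 Å; it is 1.37 Å before the turn and 1.39 Å after the turn.
C1-O8 is 1.22 Å before the turn, 1.20 Å in the transition state and 1.21 Å after the turn.
C1-C3 passes from 1.53 Å before the turn to 1.52 Å at the saddle point and to 1.53 Å after the turn.
Then the outer groups.
The group joined through C3-C1 turns as well, and before the turn the torsion angle C7-C3-C1-O8 is about 90°, at the transition state 124°, after the turn about 105°.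
A turn about N4-C6 comes with the motion.
H5···O8 is 2.1 Å before the turn, 3.4 Å in the transition structure and 4.7 Å after the turn.
OrbMol v2 was trained to match ωB97M-V/def2-TZVPD.
That leaves the cost of the trip.
The measure is gas-phase electronic energy, from the starting form.
The path tops out at a saddle point 20.7 kcal/mol above the start.
The path began from one initial conformer.
Counted from the start, the final form is 7.4 kcal/mol higher.
That final form then faces a return barrier of 13.3 kcal/mol.
One last note for my own map of this motion.
Only one of the two ways over the top was calculated.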